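Question: how high is the barrier for the addition of the azide `[N-:6]=[N+:9]=[N:8]c1ccc(F)cc1` to `[CH:3]1=[CH:2]C1`, and what does its transition state look like?

On seeing the structures, the forecaster thought of a cycloaddition through one transition state. The forecaster mistakenly reasoned that the alkene carbons of the three-membered ring, which are angle-strained but in fact planar, already sit part way toward the pyramidal shape they need in the product. It reasoned that the cost of deforming the alkene would therefore be prepaid to a good part, and that the barrier should come out below that of an ordinary alkene. To the forecaster the fluorophenyl group would change the barrier only slightly. On the two ends of the azide, the forecaster argued that the terminal nitrogen N6 would carry the larger orbital coefficient and be unencumbered, so that its bond to C3 should be the shorter one at the saddle point. The nitrogen N8 bears the aryl group, and the forecaster expected its bond to C2 to be the longer one. The forecaster judged that a ready and strongly heat-releasing reaction should have an early transition state, and that both new bonds would still be long there.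

Now the structures as drawn. N8-C2 forms and N6-C3 forms, and this closes a five-membered ring onto the three-membered one. C2-C3 drops to a single bond, and so does N8-N9. For the names used below, partner A is `[N-:6]=[N+:9]=[N:8]c1ccc(F)cc1`, which bears N6, N8 and N9, and partner B is `[CH:3]1=[CH:2]C1`, which bears C2 and C3.

The geometry comes before the energies. The optimised saddle point has the reacting atoms in a ring of five atoms, with a single imaginary frequency of 390i cm-1. On the aryl-bearing side it shows N8-C2 at 2.25 Å at the transition state. The forecast of 2.36 Å for N8-C2 came out 0.11 Å too long, which counts as a hit. On the terminal side the calculation finds N6-C3 at 2.23 Å. For this second length, the forecast of 2.22 Å for N6-C3 came out 0.01 Å too short, which counts as a hit.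

How far have the bonds changed at this point? A word on definitions: charges are IAO charges and bond orders are Wiberg bond orders in the IAO basis, at B3LYP-D3(BJ)/def2-SVP. The bond orders say that N8-C2 stands at 25% of its change in bond order at the transition state and that N6-C3 stands at 26% of its change in bond order. The bond within partner B keeps a bond order of 1.62 for C2-C3. As to where the saddle point lies on the path, the blind forecast that the transition state would be early holds: the saddle point is early.

Then the energies. The convention is stated once: what follows is enthalpy at ωB97M-V/def2-TZVP on geometries from B3LYP-D3(BJ)/def2-SVP in the gas phase wherever nothing else is named, with each barrier counted from the separated molecules. Splitting the electronic barrier into its parts, the 15.3 kcal/mol of electronic energy to distort partner A, the 5.0 kcal/mol of electronic energy to distort partner B and the electronic interaction energy of -11.4 kcal/mol between them add up to the barrier of 8.9 kcal/mol in electronic energy above the separated molecules at B3LYP-D3(BJ)/def2-SVP in the gas phase. The whole reaction comes with a -53.2 kcal/mol reaction energy in enthalpy between the separate, relaxed molecules of the two sides at ωB97M-V/def2-TZVP//B3LYP-D3(BJ)/def2-SVP in the gas phase. The climb asked for in the question is a 14.6 kcal/mol barrier in enthalpy above the separated molecules at ωB97M-V/def2-TZVP//B3LYP-D3(BJ)/def2-SVP in the gas phase. The blind forecast of 11.0 kcal/mol for the barrier in enthalpy above the separated molecules at ωB97M-V/def2-TZVP//B3LYP-D3(BJ)/def2-SVP in the gas phase came out 3.6 kcal/mol too low.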